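Exam question: for the step `FC(F)(F)c1cccc(/[C:4]([CH3:6])=[CH:8]/[CH:7]=[O:1])c1>>FC(F)(F)c1cccc([C:4](=[CH2:6])/[CH:8]=[CH:7]\[OH:1])c1`, how high is the barrier, how long are the two bonds to the moving hydrogen at the transition state, and what does that transition state look like?

The forecaster reasoned that the methyl group and the aldehyde carbon, standing on the same side of the C4-C8 double bond, would let the hydrogen reach the oxygen without any twisting of the conjugated system. As drawn, from left to right, this step is a [1,5] sigmatropic shift of hydrogen from a methyl group, cis to the carbonyl group, to the oxygen of an enone or enal, giving a dienol. The drawing fixes the atoms. C4 bears the aryl ring with its trifluoromethyl group, the methyl carbon C6 and the double bond to C8. C8 is joined to C7, the aldehyde carbon, and C7 carries O1. H6 leaves C6 and ends on O1, so H6-C6 breaks and H6-O1 forms.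

The forecaster argued that giving up a carbonyl group for an enol would cost energy. Extended conjugation of the dienol with the aryl ring should pay back only part of that cost. The trifluoromethyl group was expected to reduce slightly the ring's ability to stabilise the new diene. The forecaster concluded that the step would be clearly endothermic, so the transition state should resemble the dienol and count as late. By then the hydrogen would have travelled most of the way to O1, with H6-C6 well stretched and H6-O1 only modestly longer than in the product. The barrier, counted from the carbonyl side, was expected to come from the need to pass a geometry where both partial bonds would be long and the pi system partly disrupted. The forecaster guessed one value for that barrier and one for each of the two partial bonds.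

Now the calculation, taken in the order of the question. Here the level is ωB97M-V/def2-TZVP//B3LYP-D3(BJ)/def2-SVP in the gas phase, energies are told in electronic energy and a barrier is measured from the minimum at the reactant end of the path, save where something else is named. The two ends of this path carry a 7.4 kcal/mol reaction energy between the minima at the two ends of the path, in electronic energy at ωB97M-V/def2-TZVP//B3LYP-D3(BJ)/def2-SVP in the gas phase. The path runs in one stage. The height of the pass is what the question asks for, and the calculation finds a barrier that comes to 28.1 kcal/mol above the minimum at the reactant end of the path, in electronic energy at ωB97M-V/def2-TZVP//B3LYP-D3(BJ)/def2-SVP in the gas phase. The blind forecast of 38.0 kcal/mol for the barrier in electronic energy above the minimum at the reactant end of the path at ωB97M-V/def2-TZVP//B3LYP-D3(BJ)/def2-SVP in the gas phase came out 9.9 kcal/mol too high.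

The geometry comes next, beginning with the bond that breaks, which starts with H6-C6 measuring 1.09 Å at the reactant end of the path. The optimised structure on the pass then has H6-C6 measuring 1.40 Å at the transition state. The forecast of 1.40 Å for H6-C6 came out exactly right, which counts as a hit. On the oxygen side the computed geometry shows H6-O1 measuring 1.25 Å. The forecast of 1.22 Å for H6-O1 came out 0.03 Å too short, which counts as a hit. The new bond, for its part, comes out with H6-O1 measuring 0.97 Å at the product end of the path.

What remains is the look of the transition state, and for that the electrons of the whole chain have to be counted. Bond orders are Wiberg bond orders in the IAO basis and charges are IAO charges, at B3LYP-D3(BJ)/def2-SVP. The drawing asks for a change along the skeleton as well: C6-C4 and C8-C7 rise to a double bond, while C4-C8 and C7-O1 drop to a single bond. The carbon end of the chain shows C6-C4 with a bond order of 1.36 at the transition state and C4-C8 with a bond order of 1.34. The oxygen end shows C8-C7 with a bond order of 1.41 and C7-O1 with a bond order of 1.44.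

The moving hydrogen goes from a charge of 0.17 e on H6 at the reactant end of the path to a charge of 0.27 e on H6 at the transition state. Its donor atom has a charge of -0.41 e on C6 at the reactant end of the path and a charge of -0.46 e on C6 at the transition state. Its receiving atom has a charge of -0.39 e on O1 at the reactant end of the path and a charge of -0.41 e on O1 at the transition state.

The two bonds to H6 stand at H6-C6 with a bond order of 0.43 and H6-O1 with a bond order of 0.42. H6-C6 has covered 55% of the way to its product bond order, and H6-O1 has covered 50% of the way to its product bond order. At the transition state, H6-C6 and H6-O1 are about equally far along. On average the two forming and breaking bonds stand at 53% of their change in bond order at the transition state, with a synchronicity of 0.96 at the transition state. The blind forecast that the transition state would be late does not hold: this is a central transition state.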